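Problem. Take the rearrangement `C[O:1][C@@H:2](C)[CH2:4][O:8]N>>C[O:1][CH2:4][C@@H:2](C)[O:8]N`, in which the methoxy oxygen and the aminooxy oxygen swap places on two neighbouring carbons. How high is the barrier, and which of the two changing bonds at C2 has gone further at the transition state? On the convention: energies are given in electronic energy at B3LYP-D3/TZVP in the gas phase, unless something else is named, and a barrier is counted from the reactant as the data set optimised it on its own. The RGD1 data set reports no path followed from this saddle point at a DFT level; it assigned the saddle point to this reaction with a trained classifier; the energies, at B3LYP-D3/TZVP, are the set's own, and the bond orders and charges are ours, at B3LYP-D3(BJ)/def2-SVP on the set's geometries.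

Solution. I read the drawn structures before anything else. In the reactant O1, which carries a methyl group, is bonded to C2, and C2 also carries a methyl group. C4 is a methylene carbon bonded to C2 and to O8, and O8 carries the amino group. In the product O1 is bonded to C4 and O8 is bonded to C2. So four bonds change. C2-O8 forms and C4-O1 forms. C2-O1 breaks and C4-O8 breaks. The carbon-carbon bond between C2 and C4 is drawn the same on both sides. The reacting atoms O1, C2, C4 and O8 make a ring of four atoms at the transition state.

What would a solver guess with nothing but the structures? The forecaster pictured both oxygens bridging the two carbons in a four-centre arrangement. The forecaster reasoned that a neutral, closed-shell double shift has no charge to stabilise the bridging oxygens. It reasoned that both old carbon-oxygen bonds would have to be stretched while the new ones would be only partly made. The forecaster thought that the oxygen lone pairs and the leaving ability of the aminooxy group should help somewhat. It expected a barrier out of thermal reach all the same.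

For the height of the climb, the calculation gives a 74.9 kcal/mol barrier in electronic energy at B3LYP-D3/TZVP in the gas phase (above the reactant as the data set optimised it on its own). On the barrier: the blind forecast of 62.0 kcal/mol for the barrier in electronic energy at B3LYP-D3/TZVP in the gas phase (above the reactant as the data set optimised it on its own) was 12.9 kcal/mol too low. The two sides of the equation hold the same kinds of bonds, and for the balance the calculation gives a reaction energy of -0.8 kcal/mol in electronic energy at B3LYP-D3/TZVP in the gas phase (between the molecules of the two sides, each as the data set optimised it on its own). For the back reaction it gives a reverse barrier of 75.7 kcal/mol in electronic energy at B3LYP-D3/TZVP in the gas phase (above the product as the data set optimised it on its own).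

Now the geometry around C2. The forecaster reasoned that the methyl group should make C2 the carbon that tolerates positive character. It expected C2 to release O1 a little earlier than it binds O8. The forecaster therefore expected two almost equal distances at C2, and it expected the one to O1 to be marginally the longer.

At the saddle point the calculation gives 2.15 Å for C2-O8 and 1.89 Å for C4-O1 and 2.02 Å for C2-O1 and 1.97 Å for C4-O8 at the transition state. On the breaking bond at C2: the forecast of 2.02 Å for C2-O1 was exactly right, which counts as a hit. On the forming bond at C2: the forecast of 1.98 Å for C2-O8 was 0.17 Å too short.

Distances alone leave open how much bonding is there, and that question needs bond orders. A note on terms: by bond order is meant the Wiberg bond order in the IAO basis, by charge the IAO charge, at B3LYP-D3(BJ)/def2-SVP on the data set's geometries. At C2 the calculation gives a C2-O1 bond order of 0.34 at the transition state and a C2-O8 bond order of 0.28. As shares of each bond's own change: C2-O1 has made 66% of its change in bond order, and C2-O8 has made 28% of its change in bond order. That answers the second question: C2-O1 is further along than C2-O8 at the transition state. For the two breaking bonds set side by side, C2-O1 and C4-O8 are about equally far along at the transition state. For the ring of four as a whole, on average the four forming and breaking bonds stand at 50% of their change in bond order at the transition state, and the transition state is central. The charges I want to remember are C2 with a charge of 0.12 e at the transition state and O1 with a charge of -0.50 e.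

The answer: a barrier of 74.9 kcal/mol in electronic energy at B3LYP-D3/TZVP in the gas phase (above the reactant as the data set optimised it on its own); C2-O1 further along than C2-O8 at the transition state.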